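Which bonds have to be made and broken to get from left to right in `FC(F)(F)[C:7]#[N+:1][N-:2]c1ccccc1.c1coc([C:8]#[N:5])n1>>FC(F)(F)[c:7]1[n:1][n:2](-c2ccccc2)[c:8](-c2ncco2)[n:5]1`?

The bonds to make are C7-N5 and N2-C8; the triple bonds C7-N1 and N5-C8 each end as a ring bond of the product, with their atoms still joined.

As drawn, from left to right, this step is a 1,3-dipolar cycloaddition of a nitrile imine to a cyano group.

Let us take the molecules one at a time. One molecule is `FC(F)(F)[C:7]#[N+:1][N-:2]c1ccccc1`. Its chain of three atoms runs from C7 through N1 to N2. C7 carries the trifluoromethyl group and its triple bond to N1, N1 carries a formal positive charge, and N2 carries a formal negative charge and a phenyl group.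

The other molecule is `c1coc([C:8]#[N:5])n1`. Here the cyano group, C8 triple-bonded to N5, stands on a five-membered oxazole ring, at the ring carbon between the ring oxygen and the ring nitrogen.

Now join the two. N5 attaches to C7 at one end of the chain, and C8 attaches to N2 at the other, giving `FC(F)(F)[c:7]1[n:1][n:2](-c2ccccc2)[c:8](-c2ncco2)[n:5]1`. The product has a new five-membered ring made of C7, N1, N2, C8 and N5, and it carries no formal charges. In that ring, N1 stands between C7 and N2, and N5 stands between C7 and C8. The phenyl group on N2 and the oxazole ring on C8 sit on adjacent ring atoms.

Nothing was optimised in a solvent model: the gas-phase geometries are kept, and the energy in such a model is computed on them as they are; barriers are heights above the separated molecules; the barriers told here are electronic energies, all at B3LYP-D3(BJ)/def2-SVP.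

From the gas phase to a conductor-like polarizable continuum model of toluene this step's barrier goes from 3.3 kcal/mol to 4.7 kcal/mol: the change of medium shifts the barrier by +1.4 kcal/mol.

Among the steps counted for the class, 48 in all, the shifts centre on a median of +2.1 kcal/mol, with eight of ten inside +1.2 kcal/mol to +2.6 kcal/mol; this step is one of the counted; it lies within that span.

Turning to a further step of this class, the estimate of the barrier in the conductor-like model of toluene is the value in the gas phase plus 2.1 kcal/mol, the margin being 0.9 kcal/mol, the farthest that the span runs from its median; the margin tells how well the one medium's barrier can stand in for the other's, nothing on the continuum model's accuracy.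

Carried out on this step, the rule gives 3.3 kcal/mol plus 2.1 kcal/mol, that is 5.4 kcal/mol; the calculation in the conductor-like model of toluene gives 4.7 kcal/mol; the two lie 0.7 kcal/mol apart, inside the margin; the barrier in the gas phase, left as it is, lies 1.4 kcal/mol from the value computed in the conductor-like model of toluene.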